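You asked what goes on in this step, and the place to begin is the bonds that form and break, in this drawing: `[CoH:1]<-1(<-[P:6](C)(C)C)(<-[C-]#[O+])(<-[CH:4](=[CH2:5]1)C[C@]1(C(C=C2C(=C1)OCO2)=O)C[C@@H](C(O)(C)C)O)<-[C-:2]#[O+]>>[Co:1](<-[P:6](C)(C)C)([CH2:5][CH2:4]C[C@@]1(C=C2OCOC2=CC1=O)C[C@H](O)C(C)(C)O)(<-[C-]#[O+])<-[C-:2]#[O+]`

C4-H1 forms while Co1-H1 and Co1-C4 turn into an agostic contact. The drawing shows an insertion of an alkene into a cobalt-hydrogen bond that gives the linear alkyl. Arrows mark ligand atoms that lend electrons to the metal, and arrows from neighbouring carbons stand for one side-on hold.

Now read the metal. The cobalt holds the hydrogen H1 and, side-on, the alkene C4-C5. In the starting complex Co1 carries trimethylphosphine and two carbon monoxide ligands. The alkene ends a chain on a ring carbon of a cyclic ketone, and that ketone ring is fused to a dioxole ring. The same ring carbon also bears an arm that ends in a diol. Those groups stay as they are. The atoms on the move are H1, which passes from the metal to C4, and C5, which ends up bonded to Co1 as the carbon of the new alkyl. OrbMol v2 (a neural network potential) supplied the structures and energies; OrbMol v2 imitates ωB97M-V/def2-TZVPD, and a small network taught at that level on like steps corrected energies and geometries alike.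

The drawing leaves some matters open, and you can put them as questions. Where does the phosphine stand relative to the hydrogen? At the start P6 stands opposite H1 on Co1, and at the end it stands beside H1. Does the alkene have to turn before the hydrogen can reach it? At the start the alkene is already lined up with the bond from Co1 to H1. Does the hydrogen part from the metal entirely at the finish? At the end H1 and C4 are held by Co1 in an agostic contact, which the drawing leaves out. Which spin state applies? The complex was taken as a singlet at all three points. How many arrangements of the ligands were looked at? One arrangement of the ligands was computed. Did anything else in the molecule get a look? No other reactive group of the molecule was tested. Just this one step of the cycle was calculated.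

Now follow the shape through the three points, beginning with the bonds to the metal. At the outset Co1-H1 is 1.48 Å, at the top 1.49 Å, at the finish 1.74 Å. Co1-C4 is 2.21 Å at the outset, 2.14 Å at the top and 2.22 Å at the finish. Then comes the bond being made. At the top C4-H1 is 1.62 Å, at the finish 1.17 Å. The carbon frame follows along. C4-C5 goes from 1.36 Å at the outset to 1.40 Å at the top and to 1.50 Å at the finish. Co1-C5 goes from 2.07 Å at the top to 1.95 Å at the finish. The angles frame the moment of transfer. At the top the angle Co1-H1-C4 comes to 87°, and the angle C5-Co1-H1 is 88° at the top. The carbonyl on the metal stays in place. At the outset Co1-C2 is 1.75 Å, at the top 1.77 Å, at the finish 1.77 Å.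

Last come the energies. Counting starts at the starting form, in gas-phase electronic energy. The forward step takes a climb of 2.9 kcal/mol to the saddle point. A single starting conformer stands behind the barrier. The alkyl side faces a return barrier of 5.4 kcal/mol. The second minimum sits 2.5 kcal/mol below the first. One barrier of the step, forward or back, is near the method's error. Zero-point energy is missing from the electronic energies, and a hydrogen moves in this step. The calculation did not choose which carbon ends on cobalt; the drawing set it.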